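The bonds to be made and broken, named by atom label, all come out of one scheme: `CS(=O)(=O)[N:1]=[N+:8]=[N-:4].CC(C)(C)OC[C:2]#[CH:7]>>CC(C)(C)OC[c:2]1[n:1](S(C)(=O)=O)[n:8][n:4][cH:7]1`. On the left stand two small molecules. One is methanesulfonyl azide, `CS(=O)(=O)[N:1]=[N+:8]=[N-:4]`, a chain of three nitrogens, N1, N8 and N4, joined to the sulfur of the methanesulfonyl group through N1. The other is the tert-butyl ether of propargyl alcohol, `CC(C)(C)OC[C:2]#[CH:7]`, a terminal alkyne with C2 and C7 as its two triple-bonded carbons. On the right stands one molecule, `CC(C)(C)OC[c:2]1[n:1](S(C)(=O)=O)[n:8][n:4][cH:7]1`, with a five-membered ring made of N1, N8, N4, C7 and C2. The step drawn here, read from left to right, is a 1,3-dipolar cycloaddition of an azide to an alkyne.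

Two new bonds have to be made. N1-C2 forms between the end of the azide that carries the sulfur and the inner carbon of the alkyne. N4-C7 forms between the other end of the azide and the terminal carbon of the alkyne. Nothing on the list of changes breaks outright. C2-C7 is a triple bond on the left and a ring bond on the right, and N8-N4 is a double bond on the left and a ring bond on the right. Both atom pairs stay joined, with their bond order going down.

Now for what each reacting atom carries, as drawn. N1 bears the methanesulfonyl group, whose sulfur also holds two oxygens and a methyl group. N8, in the middle of the chain, carries the formal plus charge and no substituent. N4, at the end of the chain, carries the formal minus charge and no substituent either. C2 bears a methylene group, and that methylene holds the ether oxygen, with the tert-butyl group on the other side of the oxygen. C7 bears one hydrogen and keeps it in the ring. In the product N1 and C2 are neighbours, so the methanesulfonyl group and the tert-butoxymethyl arm stand on adjacent ring atoms. The hydrogen on C7 is the one hydrogen on the ring.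

A bond's progress is the share made of its change in Wiberg bond order from end to end of the path; the energies, electronic, in the gas phase, at B3LYP-D3(BJ)/def2-SVP, count from the complex of the two partners. The barrier comes to 19.0 kcal/mol, the reaction energy to -56.8 kcal/mol. The saddle point in numbers: N1-C2 2.26 Å (bond order 0.24) and N4-C7 2.04 Å (bond order 0.37). On the mean the two forming bonds have come 24% of their way at the saddle point; the 145 steps of its class computed alike show a median of 22%, eight of ten between 21% and 24%: this step lies at the upper edge of that span, within a point of its end. Of these steps the half with a reaction energy of -66.6 kcal/mol or under has its saddle points at a median of 21%, the other half at 22%: within a point of each other: in this class the two halves do not part; this step is of the less downhill half. Three classes computed alike, in the order of their median reaction energies, each with that median and with the median of how far the bonds have come at its saddle points: this step's class, 145 steps: -66.6 kcal/mol, 22%; a four-electron ring opening of a 2H-oxete, 209 steps: -27.6 kcal/mol, 48%; a loss of dihydrogen from a cyclohexa-1,4-diene to an arene, 45 steps: -3.4 kcal/mol, 47%. Eight of ten or more of the steps of this step's class keep within 2 points of its median; allow for as much on a next step of the class.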